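`C[C:4](/[CH:5]=[N:9]/c1ccc(-c2ncco2)cc1)=[N+:3]=[N-:7]`

A methyl group sits on C4, a hydrogen on C5 and an aryl group on N9 in the labelled reaction `C[C:4](/[CH:5]=[N:9]/c1ccc(-c2ncco2)cc1)=[N+:3]=[N-:7]>>C[c:4]1[cH:5][n:9](-c2ccc(-c3ncco3)cc2)[n:7][n:3]1`. The step drawn here, read from left to right, is a ring closure of an alpha-diazoimine to a 1,2,3-triazole. The reactant holds an open chain of five atoms running from N7 through N3, C4 and C5 to N9, and both ends of that chain are nitrogen. C4 is the diazo carbon: it is doubly bonded to N3, which bears a formal positive charge, and N3 is doubly bonded to the terminal N7, which bears a formal negative charge. The N3-N7 bond joins the two nitrogens of the diazo group. C4 is singly bonded to C5, and C5 is doubly bonded to the imine nitrogen N9. The aryl group on N9 is a benzene ring with a second substituent in the para position, an oxazole ring, attached through the carbon that stands between its oxygen and its nitrogen. N7 and N9 share no bond in the reactant. The one new bond of the step is N9-N7, which forms between the two chain ends and closes the ring. N9-C5 and C4-N3 drop to single bonds, and C5-C4 rises to a double bond. The product is a five-membered ring of three nitrogens and two carbons. In it N9 bears the aryl group and is bonded to both C5 and N7, and N3 and N7 carry no formal charge. Measured from the minimum at the reactant end of the path, the two barriers share one level, B3LYP-D3(BJ)/def2-SVP, which also gave geometries and harmonic frequencies; the gas counts as ideal, 1 atm, 298.15 K; in this class one molecule passes through the saddle point. To the electronic barrier are added the changes in zero-point energy and thermal enthalpy and the entropy term, which is minus the temperature times the change in entropy. This step's barrier is 6.7 kcal/mol in electronic energy and 7.6 kcal/mol in free energy: a correction of +0.9 kcal/mol. One molecule keeps its translation and nearly all its rotation: the entropy term alone comes to +1.8 kcal/mol. Over 38 counted steps of the class: a median correction of +0.8 kcal/mol, +0.2 kcal/mol to +1.1 kcal/mol for four in five; this step's correction lies inside that range. With only the electronic barrier of a further step in hand: add 0.8 kcal/mol, keep 0.6 kcal/mol as margin; at least four of five counted steps lay inside. Here: 6.7 kcal/mol plus 0.8 kcal/mol makes 7.5 kcal/mol, against 7.6 kcal/mol computed: 0.1 kcal/mol apart, inside the margin.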